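`Cl[C:7]([CH:5]=[CH2:4])=[CH2:9].O=C[C:3](Br)=[CH2:2]`

If only the group on C7 of a diene changes, what else changes along with the barrier of the cycloaddition?

Before any number, what has to be settled is what the ten members share. Take the chloro member as the sample: `Cl[C:7]([CH:5]=[CH2:4])=[CH2:9].O=C[C:3](Br)=[CH2:2]>>O=C[C@:3]1(Br)[CH2:9][C:7](Cl)=[CH:5][CH2:4][CH2:2]1`. The partner in every member is `[CH2:2]=[C:3](Br)C=O`, which bears a bromine and an aldehyde group on C3. Two bonds form, C4-C2 and C9-C3, and the reacting atoms form a ring of six atoms at the transition state. In the same step C5-C7 rises to a double bond, C4-C5 drops to a single bond, C7-C9 drops to a single bond and C2-C3 drops to a single bond.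

What differs? One group, and it sits on C7, a carbon joined to C5 and to C9. C7 itself takes part in neither new bond, and its neighbour C9 is the methylene end that meets C3. As drawn, the members can be sorted by the atom attached to C7. A halogen stands there in the chloro member `C=CC(=C)Cl`, the bromo member `C=CC(=C)Br` and the fluoro member `C=CC(=C)F`. Sulfur stands there in the methylsulfonyl member `C=CC(=C)S(C)(=O)=O`. Carbon stands there in the cyclopropyl member `C=CC(=C)C1CC1`, the trifluoromethyl member `C=CC(=C)C(F)(F)F`, the methyl member `C=CC(=C)C` and the ethyl member `C=CC(=C)CC`. Oxygen stands there in the acetoxy member `C=CC(=C)OC(C)=O` and the methoxy member `C=CC(=C)OC`.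

Does that one group matter to the height of the barrier at all? Answering this takes energies, and unless something else is named, an energy here is an electronic energy at ωB97M-V/def2-TZVP on geometries from B3LYP-D3(BJ)/def2-SVP in the gas phase, and a barrier is counted from the separated molecules. In rising order of the barrier in electronic energy above the separated molecules at ωB97M-V/def2-TZVP//B3LYP-D3(BJ)/def2-SVP in the gas phase: the methylsulfonyl member, 13.2 kcal/mol; the acetoxy member, 14.3 kcal/mol, and the ethyl member, 14.4 kcal/mol, and the cyclopropyl member, 14.7 kcal/mol, and the methyl member, 15.1 kcal/mol, and the trifluoromethyl member, 15.1 kcal/mol, about the same; the bromo member, 16.5 kcal/mol, and the chloro member, 16.6 kcal/mol, and the methoxy member, 16.8 kcal/mol, and the fluoro member, 17.3 kcal/mol, about the same. The spread across the ten comes to a range of 4.1 kcal/mol between the lowest and the highest value of the barrier in electronic energy above the separated molecules at ωB97M-V/def2-TZVP//B3LYP-D3(BJ)/def2-SVP in the gas phase in the series.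

Next comes the geometry at the saddle point. What has to be known is how far the reacting atoms have come, and bond orders are Wiberg bond orders in the IAO basis, at B3LYP-D3(BJ)/def2-SVP. The transition state is early in all ten members. The methylsulfonyl member serves as the sample: the two forming bonds have made 33% of their change in bond order on average at the transition state of the methylsulfonyl member. Are the two new bonds equal in length there? C9-C3 at the transition state of the methylsulfonyl member, 2.67 Å, is longer than C4-C2, 2.02 Å. The fluoro member, with a halogen on C7, has its own pair: 1.99 Å for C4-C2 and 2.72 Å for C9-C3 at the transition state of the fluoro member. How evenly do the bonds change? For the trifluoromethyl member the calculation finds a synchronicity of 0.60 at the transition state of the trifluoromethyl member, and the methoxy member comes out with a synchronicity of 0.50 at the transition state of the methoxy member.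

One quantity is still open: the energy of the whole reaction. The member with sulfur on C7 comes to a reaction energy for the methylsulfonyl member of -53.3 kcal/mol in electronic energy between the separate, relaxed molecules of the two sides at ωB97M-V/def2-TZVP//B3LYP-D3(BJ)/def2-SVP in the gas phase. With oxygen on C7, the calculation has a reaction energy for the acetoxy member of -51.9 kcal/mol in electronic energy between the separate, relaxed molecules of the two sides at ωB97M-V/def2-TZVP//B3LYP-D3(BJ)/def2-SVP in the gas phase. The second oxygen case stands at a reaction energy for the methoxy member of -49.2 kcal/mol in electronic energy between the separate, relaxed molecules of the two sides at ωB97M-V/def2-TZVP//B3LYP-D3(BJ)/def2-SVP in the gas phase. Among the carbon groups, take a reaction energy for the ethyl member of -50.0 kcal/mol in electronic energy between the separate, relaxed molecules of the two sides at ωB97M-V/def2-TZVP//B3LYP-D3(BJ)/def2-SVP in the gas phase. Among the halogens, take a reaction energy for the fluoro member of -48.7 kcal/mol in electronic energy between the separate, relaxed molecules of the two sides at ωB97M-V/def2-TZVP//B3LYP-D3(BJ)/def2-SVP in the gas phase.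

Does the reaction energy go along with the barrier here?

Among the ten members, in every pair that differs in both, the lower barrier in electronic energy above the separated molecules at ωB97M-V/def2-TZVP//B3LYP-D3(BJ)/def2-SVP in the gas phase goes with the lower reaction energy between the separate, relaxed molecules of the two sides; in ten further pairs the barrier differs though the reaction energy does not.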